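`CO[B:7](OC)[CH2:9][C:1]#[CH:3].CCC[CH:4]=[O:5]>>CCC[C@H:4]([CH:3]=[C:1]=[CH2:9])[O:5][B:7](OC)OC`

`CO[B:7](OC)[CH2:9][C:1]#[CH:3].C1COC([CH:4]=[O:5])O1>>CO[B:7](OC)[O:5][C@@H:4](C1OCCO1)[CH:3]=[C:1]=[CH2:9]`

The two reactions shown share their class: either one, taken from left to right as drawn, is a propargylboration of an aldehyde, in which the far end of the triple bond takes the carbonyl carbon over a ring of six.

The propyl member and the 1,3-dioxolan-2-yl member have the same boron compound on the left-hand side: B7 carries two methoxy groups and the methylene carbon C9, and C9 is joined to C1, which is triple-bonded to the terminal carbon C3. Beside it stands an aldehyde in each case, with C4 double-bonded to O5 and carrying one hydrogen and the varied group. The right-hand side of each reaction is a single molecule. There, C4 is bound to O5, to C3, to its hydrogen and to the varied group; O5 links C4 to B7; B7 is bound to three oxygen atoms; and C3, C1 and C9 form a chain of two adjacent double bonds that ends in a terminal methylene. The new bonds are C3-C4 and B7-O5, and C9-B7 is lost. O5-C4 drops to a single bond, C1-C9 rises to a double bond, and C3-C1, triple on the left, is double on the right. The one changed group is a chain of three carbons in the propyl member. In the 1,3-dioxolan-2-yl member it is a ring of five atoms, three carbons and two oxygens, attached through the ring carbon between the two oxygens. On both sides of each reaction, this group sits directly on C4, one of the atoms whose bonds change.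

A difference of 1.0 kcal/mol or less is too close to call; above that, the lower reaction energy is the more negative or less positive one; only the medium changes; the reaction energies stay electronic and at B3LYP-D3(BJ)/def2-SVP; the four numbers rest on the structures optimised in the gas phase; both reaction energies are defined alike: the difference between the separate, relaxed molecules of the two sides, with the left-hand side subtracted.

In the gas phase the propyl member shows a reaction energy of -47.5 kcal/mol, the 1,3-dioxolan-2-yl member one of -54.3 kcal/mol: a difference of 6.8 kcal/mol, and the 1,3-dioxolan-2-yl member lies lower.

Taken in a conductor-like polarizable continuum model of acetonitrile, the reaction energy is -42.8 kcal/mol in the propyl member's case and -50.3 kcal/mol in the 1,3-dioxolan-2-yl member's; the 1,3-dioxolan-2-yl member's reaction energy is the lower of the two, by 7.5 kcal/mol.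

The difference, the 1,3-dioxolan-2-yl member's reaction energy less the propyl member's, is what a formal exchange would cost or give: the 1,3-dioxolan-2-yl member's reaction forwards together with the propyl member's backwards.

From the gas phase to the conductor-like model of acetonitrile, +4.7 kcal/mol is the shift of the propyl member's reaction energy and +4.0 kcal/mol that of the 1,3-dioxolan-2-yl member's; the difference was -6.8 kcal/mol and becomes -7.5 kcal/mol: a change of 0.7 kcal/mol.

The count for this class covers 37 pairs built from 41 reactions: by size, reaction energies shift by 3.5 kcal/mol in the median and differences change by 0.4 kcal/mol; eight in ten differences change by no more than 0.8 kcal/mol; ranking is possible in the gas phase for 26 pairs: in the conductor-like model of acetonitrile the ranking comes out the same in 26, opposite in none, too close to call in none; the pairs counted for the class include this pair.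

Looking ahead to the next pair of this class, the difference in the gas phase serves as the estimate in the conductor-like model of acetonitrile, to within 0.8 kcal/mol eight times out of ten; the ranking is kept in 26 of 26 ranked pairs; single reaction energies are shifted at least twice as much, 3.5 kcal/mol against 0.4 kcal/mol in the median; the accuracy of the continuum model is not what these counts test.

For this pair the rule is off by 0.7 kcal/mol, a miss within the 0.8 kcal/mol that covers eight pairs in ten; the ranking is the same both times: the 1,3-dioxolan-2-yl member lies lower in the gas phase and in the conductor-like model of acetonitrile.

How often such an estimate holds was counted on some computed cases of the class; for further cases it may hold less often.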